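Notes on this pair, as drawn: `Cl[B:3](Cl)[CH2:4]/[CH:5]=[CH:1]/c1ccoc1>>Cl[B:3](Cl)[C@H:1](c1ccoc1)[CH:5]=[CH2:4]` and `C[Si](C)(C)/[CH:1]=[CH:5]/[CH2:4][B:3](Cl)Cl>>C[Si](C)(C)[C@H:1]([CH:5]=[CH2:4])[B:3](Cl)Cl`.

Read from left to right, both reactions drawn here are of one class: each is a 1,3-borotropic shift of an allylboron compound.

One group is swapped between the two structures: the substituent on C1 is a 3-furyl ring in the 3-furyl member and a trimethylsilyl group in the trimethylsilyl member. The rest of the skeleton is common to both. Each reactant has B3 carrying two chlorines and bonded to the methylene carbon C4; C4 is bonded to C5, and C5 is double-bonded to C1. C1 holds one hydrogen and the varied group. In the 3-furyl member, that group is a five-membered ring with one oxygen, attached through a ring carbon with one carbon between it and the oxygen. In the trimethylsilyl member, it is a silicon with three methyl groups, bonded directly to C1.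

In both reactions, B3-C1 forms and B3-C4 breaks. C5-C1 drops to a single bond, and C4-C5 rises to a double bond. The varied group therefore stands directly on a reacting atom, the carbon that gains the bond to boron. Each product has B3, still with both chlorines, on C1, and C1 also carries the hydrogen, the varied group and a vinyl unit ending in the methylene carbon C4.

Electronic energy and the level B3LYP-D3(BJ)/def2-SVP apply to every barrier here; no lower barrier is named where the two lie within 1.0 kcal/mol; no structure is optimised anew in the solvent model: the geometries are the gas-phase ones; the zero of both barriers is the reactant at its lowest located minimum.

The 3-furyl member's barrier stands at 26.7 kcal/mol and the trimethylsilyl member's at 21.2 kcal/mol in the gas phase: the trimethylsilyl member has the lower barrier, by 5.5 kcal/mol.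

In a conductor-like polarizable continuum model of acetonitrile the barrier is 23.8 kcal/mol for the 3-furyl member and 18.4 kcal/mol for the trimethylsilyl member; the trimethylsilyl member's is the lower by 5.4 kcal/mol.

The 3-furyl member's barrier moves by -2.9 kcal/mol from the gas phase to the conductor-like model of acetonitrile, the trimethylsilyl member's by -2.8 kcal/mol: the gap (the trimethylsilyl member's barrier less the 3-furyl member's) goes from -5.5 kcal/mol to -5.4 kcal/mol and so moves by 0.1 kcal/mol.

Taking the counted pairs of the class together, 90 pairs of 91 reactions, 0.5 kcal/mol is the median size of a barrier's move and 0.2 kcal/mol that of a gap's; eight of ten gaps move by 0.4 kcal/mol or less; the order that is called in the gas phase, in 56 pairs, stands in the conductor-like model of acetonitrile in 54, is turned round in none and is too close to call in 2; this pair is among those counted.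

As for a further pair of this class, carry the gap over from the gas phase to the conductor-like model of acetonitrile unchanged and allow 0.4 kcal/mol, which covers eight cases of ten; the barriers themselves move at least twice as far: 0.5 kcal/mol in the median against 0.2 kcal/mol; how true the continuum model is lies outside these numbers.

Worked on this pair: a move of 0.1 kcal/mol, within the allowance of 0.4 kcal/mol; and the order stands: the lower barrier is the trimethylsilyl member's in the gas phase and in the conductor-like model of acetonitrile.

How often such an estimate holds was counted on some computed cases of the class; for further cases it may hold less often.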